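`CC[C:4]1=[CH:6][C:3](=O)[C@@H:2]1F`

Take C3-C2, the bond that has to break in `CC[C:4]1=[CH:6][C:3](=O)[C@@H:2]1F>>CC/[C:4]([CH:6]=[C:3]=O)=[CH:2]/F`. Now look at what else has to change. C3-C6 rises to a double bond. C4-C2 rises to a double bond. C6-C4 drops to a single bond. Do you see any bond forming between atoms that start out unbonded? You don't: one bond breaks, and three change their order.

Read the left side with care. The reactant carries a four-membered ring. C3 holds the carbonyl oxygen, C2 holds the fluorine and a hydrogen, and C4 holds the ethyl group. Now walk along the right side. C2 stays attached to C4 and C3 keeps its oxygen, so the ring has gone and an open chain stands in its place.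

As drawn, from left to right, this step is an electrocyclic ring opening of a cyclobutenone to a vinylketene.

Now, you will often hear people speak of "the barrier" of a step like this. What exactly do they mean? How high is the climb to the saddle point? From which point do you start counting? What happens to the number when you keep the geometries and change the level? And what happens when you put a continuum medium around the molecule?

Let's fix the convention: barriers are counted from the reactant at its lowest located minimum; unless something else is named they are given in electronic energy, in the gas phase, at ωB97M-V/def2-TZVP//B3LYP-D3(BJ)/def2-SVP. Counted that way, this ring opening costs a 38.5 kcal/mol barrier in electronic energy above the reactant at its lowest located minimum at ωB97M-V/def2-TZVP//B3LYP-D3(BJ)/def2-SVP in the gas phase.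

Where else can the count start? You have one molecule here, and the path has a minimum at its reactant end. Measured from that point, the calculation has a 38.5 kcal/mol barrier in electronic energy above the minimum at the reactant end of the path at ωB97M-V/def2-TZVP//B3LYP-D3(BJ)/def2-SVP in the gas phase.

Next, the level of theory. Put the values side by side: on the geometries optimised at B3LYP-D3(BJ)/def2-SVP, the saddle point's and those of the minima on both sides, the barrier in electronic energy above the reactant at its lowest located minimum in the gas phase comes to 35.0 kcal/mol at B3LYP-D3(BJ)/def2-SVP, 36.2 kcal/mol at B3LYP/6-31G(d), 37.8 kcal/mol at M06-2X/6-311+G(d,p), 38.6 kcal/mol at M06-2X/6-31G(d) and 38.5 kcal/mol at ωB97M-V/def2-TZVP.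

How does each compare with the level of the geometries? Take them one at a time. In electronic energy in the gas phase, the change from B3LYP-D3(BJ)/def2-SVP to B3LYP/6-31G(d)//B3LYP-D3(BJ)/def2-SVP raises the barrier, counted from the reactant at its lowest located minimum, by 1.1 kcal/mol. Next, in electronic energy in the gas phase, the change from B3LYP-D3(BJ)/def2-SVP to M06-2X/6-31G(d)//B3LYP-D3(BJ)/def2-SVP raises the barrier, counted from the reactant at its lowest located minimum, by 3.6 kcal/mol. And for the remaining pair, in electronic energy in the gas phase, the change from B3LYP-D3(BJ)/def2-SVP to M06-2X/6-311+G(d,p)//B3LYP-D3(BJ)/def2-SVP raises the barrier, counted from the reactant at its lowest located minimum, by 2.7 kcal/mol.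

What about the medium? Going from the gas phase to a conductor-like polarizable continuum model of toluene at B3LYP-D3(BJ)/def2-SVP, in electronic energy, moves the barrier, counted from the reactant at its lowest located minimum, by 0.8 kcal/mol, which counts as about the same. Next, going from the gas phase to the SMD (solvation model based on density) continuum model of toluene at B3LYP-D3(BJ)/def2-SVP, in electronic energy, raises the barrier, counted from the reactant at its lowest located minimum, by 1.6 kcal/mol. Then, going from the gas phase to a conductor-like polarizable continuum model of acetonitrile at B3LYP-D3(BJ)/def2-SVP, in electronic energy, raises the barrier, counted from the reactant at its lowest located minimum, by 1.5 kcal/mol. Finally, going from the gas phase to the SMD (solvation model based on density) continuum model of acetonitrile at B3LYP-D3(BJ)/def2-SVP, in electronic energy, raises the barrier, counted from the reactant at its lowest located minimum, by 2.1 kcal/mol.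

Where does the step lead? It leads to the open chain `CC/C(C=C=O)=C/F`. The step has a reaction energy in electronic energy between the minima at the two ends of the path at ωB97M-V/def2-TZVP//B3LYP-D3(BJ)/def2-SVP in the gas phase that comes to -0.6 kcal/mol. The geometry's own level gives a reaction energy in electronic energy between the minima at the two ends of the path at B3LYP-D3(BJ)/def2-SVP in the gas phase that comes to -4.0 kcal/mol.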